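What could the forecaster see? Two drawn molecules, the list of bonds that change, the level and the medium. What could it not see? Any number of the calculation. I keep that in mind and start from the same place.

I name the molecules: partner A is `[CH2:4]=[CH:9]/[CH:5]=[CH:2]/OC`, which bears C2, C4, C5 and C9, and partner B is `CO/[CH:7]=[CH:3]/[N+](=O)[O-]`, which bears C3 and C7. In partner A a methoxy group stands on C2, and C4 is the methylene end of the chain. In partner B a methoxy group stands on C7 and the nitro group on C3. The product `CO[C@H:7]1[C@H:2](OC)[CH:5]=[CH:9][CH2:4][C@@H:3]1[N+](=O)[O-]` is a ring of six atoms. Two new bonds close it: C4-C3 forms, and C2-C7 forms. In the drawing C9-C5 rises to a double bond. C4-C9 drops to a single bond, C5-C2 drops to a single bond, and C3-C7 drops to a single bond. The approach is endo.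

Now the forecast. The forecaster reasoned that the methoxy group on C2 pushes electron density through the chain to C4. It reasoned, mistakenly, that the nitro group could stabilise negative charge on C3 as C4 comes near; that holds for attack at C7, the electrophilic carbon of this nitroalkene, and not for attack at C3. On the forecaster's reasoning, the contact of C4 with C3 was expected to be tight at the transition state. The forecaster thought that C2 and C7, two carbons that each bear a methoxy group, make an electronically unmatched pair. That contact should then remain long. On the barrier, the forecaster argued that the methoxy group on C7 weakens partner B as an electrophile. It reasoned that this way of joining the ends was not the best one, so the barrier should exceed that of a simple nitroalkene. Averaging one advanced and one long bond, the forecaster judged the transition state central.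

I go to the optimised saddle point, and I commit to geometry before energy. There the reacting atoms form a ring of six atoms. The calculation finds C4-C3 at 2.12 Å at the transition state. On that distance, the forecast of 2.12 Å for C4-C3 is exactly the calculated value and counts as a hit. I turn to the other new bond. The same structure has C2-C7 at 2.24 Å. The forecast of 2.60 Å for C2-C7 is 0.36 Å longer than the calculated value.

Lengths are one measure. How far have the bonds come? I need a convention here: by bond order is meant the Wiberg bond order in the IAO basis, by charge the IAO charge, at B3LYP-D3(BJ)/def2-SVP. With it, C4-C3 has made 40% of its change in bond order at the transition state, and C2-C7 has made 36% of its change in bond order. In the mean, on average the two forming bonds stand at 38% of their change in bond order. As to where the saddle point lies on the way, the blind forecast that the transition state would be central does not hold: this is an early transition state.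

How does charge move between the two? At this point partner A has given up 0.10 e of charge at the transition state, and partner B has taken up 0.10 e of charge at the transition state.

The height is left. A word on energies: unless something else is named, an energy here is an electronic energy at ωB97M-V/def2-TZVP on geometries from B3LYP-D3(BJ)/def2-SVP in the gas phase, and a barrier is counted from the separated molecules. At the geometry's own level I get a barrier in electronic energy above the separated molecules at B3LYP-D3(BJ)/def2-SVP in the gas phase that comes to 15.5 kcal/mol. I split that number before moving on: the 22.7 kcal/mol of electronic energy to distort partner A, the 16.1 kcal/mol of electronic energy to distort partner B and the electronic interaction energy of -23.3 kcal/mol between them add up to the barrier of 15.5 kcal/mol in electronic energy above the separated molecules at B3LYP-D3(BJ)/def2-SVP in the gas phase. The value that counts for the forecast comes next. The calculation yields a barrier in electronic energy above the separated molecules at ωB97M-V/def2-TZVP//B3LYP-D3(BJ)/def2-SVP in the gas phase that comes to 22.4 kcal/mol. For the height, the blind forecast of 19.0 kcal/mol for the barrier in electronic energy above the separated molecules at ωB97M-V/def2-TZVP//B3LYP-D3(BJ)/def2-SVP in the gas phase lies 3.4 kcal/mol under the calculated value.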